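Let us start with what is on the board. The first member is `C[C:7]1(C)[C:2](=O)[O:1][C@@H:3]1c1ccoc1>>C[C:7](C)=[CH:3]c1ccoc1.O=[C:2]=[O:1]`. On the left of the arrow we see a four-membered ring. Its atoms are O1, C2, C7 and C3. C2 is the carbonyl carbon, C7 carries two methyl groups, and C3 carries one hydrogen and a 3-furyl ring. The second member is `CC(C)(C)[C@@H:3]1[O:1][C:2](=O)[C:7]1(C)C>>CC(C)(C)[CH:3]=[C:7](C)C.O=[C:2]=[O:1]`. We find the same ring again, with the same two methyl groups on C7 and the same carbonyl at C2, and on C3 we now have a tert-butyl group. That one group is all we have changed. Reading the arrows, C3-O1 breaks and C7-C2 breaks, O1 and C2 leave as carbon dioxide, and O1-C2 and C7-C3 each rise to a double bond. So the group we changed sits directly on a reacting atom: C3 gives up O1 and becomes one end of the alkene.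

What should that change do? The forecaster reasoned that C3 would take on partial positive character at the transition state as O1 departed. It reasoned that a 3-furyl ring on C3 would spread that charge through its pi system and would conjugate with the forming double bond. The forecaster expected a tert-butyl group to offer no such pi overlap. The forecaster concluded that the 3-furyl member would have the lower barrier, and it guessed a figure for the gap between the two.

Energies are given in electronic energy at ωB97M-V/def2-TZVP//B3LYP-D3(BJ)/def2-SVP in the gas phase, unless something else is named, and a barrier is counted from the reactant at its lowest located minimum. The blind forecast that the 3-furyl member would have the lower barrier holds: the barrier in electronic energy above the reactant at its lowest located minimum at ωB97M-V/def2-TZVP//B3LYP-D3(BJ)/def2-SVP in the gas phase for the tert-butyl member, 40.8 kcal/mol, is higher than that for the 3-furyl member, 39.4 kcal/mol. As for the size of the gap, the blind forecast of 3.5 kcal/mol for the gap by which the 3-furyl member would lie below the other, both barriers taken in electronic energy above the reactant at its lowest located minimum at ωB97M-V/def2-TZVP//B3LYP-D3(BJ)/def2-SVP in the gas phase, came out 2.1 kcal/mol too large. The barrier in electronic energy above the reactant at its lowest located minimum at ωB97M-V/def2-TZVP//B3LYP-D3(BJ)/def2-SVP in the gas phase of the tert-butyl member lies 1.4 kcal/mol above that of the 3-furyl member.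

Now we turn to the two transition states and go through them one bond at a time. Bond orders are Wiberg bond orders in the IAO basis, at B3LYP-D3(BJ)/def2-SVP. We begin at the atom that carries the changed group, with C3-O1. Here C3-O1 at the transition state of the tert-butyl member, 2.18 Å, is shorter than that bond at the transition state of the 3-furyl member, 2.24 Å. In bond order, the share of its change in bond order that C3-O1 has made at the transition state of the 3-furyl member, 82%, and that at the transition state of the tert-butyl member, 79%, are about the same.

The other breaking bond joins the carbonyl carbon C2 to C7, the atom with the two methyl groups. On the board, C7-C2 at the transition state of the tert-butyl member, 1.78 Å, is longer than that bond at the transition state of the 3-furyl member, 1.72 Å. The share of its change in bond order that C7-C2 has made at the transition state of the 3-furyl member, 32%, is smaller than that at the transition state of the tert-butyl member, 39%.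

Within each member we can now set the two breaking bonds against each other. At the transition state of the 3-furyl member, C3-O1 is further along than C7-C2, and C3-O1 is further along than C7-C2 at the transition state of the tert-butyl member.

How do we place each saddle point along the path? The transition state is central in both members.

Where does the step end, once carbon dioxide has left each alkene behind? The reaction energy in electronic energy between the separate, relaxed molecules of the two sides at ωB97M-V/def2-TZVP//B3LYP-D3(BJ)/def2-SVP in the gas phase for the tert-butyl member, -6.1 kcal/mol, is higher than that for the 3-furyl member, -9.3 kcal/mol.

We close with one last pair of barriers, for us to set beside the first pair. The barrier in electronic energy above the reactant at its lowest located minimum at B3LYP-D3(BJ)/def2-SVP in the gas phase for the 3-furyl member, 32.6 kcal/mol, is lower than that for the tert-butyl member, 36.1 kcal/mol.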